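A: At the reactant end of the path we have `COC(=O)OC[CH2:2][N+:8]#[C-:7]`. Read it from the left: a methyl group on oxygen, then a carbonate carbon with its double-bonded oxygen, then a second oxygen, and then two methylene carbons in a row. The second of these is C2, and C2 is bonded to N8. N8 is triple-bonded to C7, the terminal carbon of the chain. N8 carries the formal positive charge and C7 the formal negative charge.

B: And the other side of the arrow?

A: There we have `COC(=O)OC[CH2:2][C:7]#[N:8]`. The carbonate part and the two methylene carbons are drawn as they were. C2 now holds C7, and N8 is the terminal atom. Neither atom carries a formal charge in this drawing.

B: Then which bonds change?

A: Two of them: C2-C7 forms and C2-N8 breaks. C7 and N8 are triple-bonded on both sides of the arrow, so the pair stays joined and C2 ends up on its other atom.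

A: The step drawn here, read from left to right, is a rearrangement of an isocyanide to a nitrile.

B: Then three things are open. Where on the path does the transition state lie? Do the two bonds change together or one after the other? And how high is the barrier?

A: Let us walk along the path and take them as they come. Two conventions are needed for that. Unless something else is named, an energy here is an electronic energy at B3LYP-D3(BJ)/def2-SVP in the gas phase, and a barrier is counted from the minimum at the reactant end of the path. The bond orders are of Wiberg's kind, in the IAO basis.

B: Good. Begin near the start of the stretch in which the bonds change. Where do C2, C7 and N8 stand there?

A: Look at the two distances from C2, each with its bond order. At 3% of the stretch of the path in which the bonds change the electronic energy at B3LYP-D3(BJ)/def2-SVP in the gas phase is 19.8 kcal/mol above the minimum at the reactant end of the path, with C2-C7 at 2.26 Å (bond order 0.07), C2-N8 at 1.48 Å (0.92).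

B: Now go on to the top of the climb. Where is it?

A: The transition state lies at 55% of the stretch of the path in which the bonds change. In terms of position, judged by how far the bond changes have come, the transition state is central.

B: What about the sequence of the two bonds? Take each bond at the midpoint of its own change.

A: C2-C7 reaches half of its change at 56% of the stretch of the path in which the bonds change, and C2-N8 reaches half of its change at 51% of that stretch. Along the path the bonds change in one stage.

B: How high is that top, counted from the reactant end?

A: The calculation finds a barrier in electronic energy above the minimum at the reactant end of the path at B3LYP-D3(BJ)/def2-SVP in the gas phase that comes to 43.6 kcal/mol. Beside it stands a barrier in electronic energy above the minimum at the reactant end of the path at ωB97M-V/def2-TZVP//B3LYP-D3(BJ)/def2-SVP in the gas phase that comes to 37.7 kcal/mol.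

B: Now look at the same two distances from C2 at the transition state. Where do the atoms stand there, and what are the bond orders?

A: At 55% of the stretch of the path in which the bonds change the electronic energy at B3LYP-D3(BJ)/def2-SVP in the gas phase is 43.6 kcal/mol above the minimum at the reactant end of the path, with C2-C7 at 1.79 Å (bond order 0.54), C2-N8 at 1.83 Å (0.47). The point at 55% of that stretch is not the path's end: its energy stands 64.2 kcal/mol above the minimum at the product end of the path. The step has a reaction energy of -20.6 kcal/mol in electronic energy between the minima at the two ends of the path at B3LYP-D3(BJ)/def2-SVP in the gas phase.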